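Which bonds have to be made and broken in `CC(C)c1ccc[n:4][c:5]1[N:1]=[N+:9]=[N-:3]>>CC(C)c1ccc[n:4]2[c:5]1[n:1][n:9][n:3]2`, and how high is the barrier of this step?

The step drawn here, read from left to right, is an azide-tetrazole ring closure.

Let us take the bonds one at a time. N4-N3 is the one bond that forms, and as drawn no bond breaks: every atom that is joined in the reactant stays joined in the product. Bonds that already exist change in the same step. C5-N1, drawn as a single bond in the reactant, gains double-bond character, and N1-N9, drawn as a double bond, drops to a single bond in the product's Kekulé form. N9-N3, drawn as a double bond in the reactant, remains double in that form and becomes a bond of the new ring.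

Now look at where these atoms stand in the reactant. The molecule is a pyridine, and N4 is its ring nitrogen. C5 is the ring carbon directly beside N4, and it carries the azide group through N1. That group is a chain of three nitrogens: N1 is joined to C5, N9 stands in the middle with a formal positive charge, and N3 stands at the end with a formal negative charge. Beyond the azide group, the ring has one substituent, an isopropyl group on the carbon next to C5, on the side away from N4. The remaining three ring carbons each bear a hydrogen.

The product carries no formal charges as drawn. Its new feature is a five-membered ring of N4, C5, N1, N9 and N3, which shares N4 and C5 with the six-membered ring. N4 now bears three ring bonds, to C5, to N3 and to its neighbouring ring carbon.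

Barriers from the reactant at its lowest located minimum, in electronic energy, in the gas phase, on geometries optimised at B3LYP-D3(BJ)/def2-SVP.

20.1 kcal/mol at B3LYP/def2-SVP, 19.4 kcal/mol at B3LYP-D3(BJ)/def2-SVP: this step's barrier moves by -0.7 kcal/mol between the two.

The class's own record, 355 steps computed alike: a median move of -0.6 kcal/mol, eight of ten from -1.0 kcal/mol to -0.5 kcal/mol: this step lies inside that span.

The barrier at B3LYP/def2-SVP with the class's median added came within 0.4 kcal/mol of the barrier at B3LYP-D3(BJ)/def2-SVP in eight of ten or more of these steps: allow for as much on a next step of the class.

This step's own sum, 19.5 kcal/mol, misses its barrier at B3LYP-D3(BJ)/def2-SVP by 0.1 kcal/mol: within the allowance.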